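For the step `c1cc(N2[CH2:3][CH:1]=[CH:7][CH2:5]2)ccn1>>c1cc(-n2[cH:3][cH:1][cH:7][cH:5]2)ccn1.[H][H]`, how high is the barrier, and how far does its number differ from level to level?

The ring holds five atoms: the nitrogen, C3, C1, C7 and C5. That nitrogen carries a pyridine ring, bound through the carbon opposite the pyridine nitrogen. C3 and C5 are the two ring carbons next to the nitrogen, and each is a methylene carbon: H3 stands on C3 and H5 on C5, each beside a second hydrogen that stays in place. C1 and C7 share the double bond of the ring, with C1 joined to C3 and C7 joined to C5. Comparing the two sides, two bonds break, H3-C3 and C5-H5, and one forms, H3-H5, which leaves as dihydrogen. In the drawn product C3-C1 and C7-C5 rise to double bonds, and C1-C7 drops to a single bond. The ring keeps its five atoms, and the pyridine ring stands unchanged on the nitrogen.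

As drawn, from left to right, this step is a loss of dihydrogen from a five-membered ring (a 1,4-elimination across the ring).

The saddle point of this step and the minima on both sides were optimised at B3LYP-D3(BJ)/def2-SVP; every other level is a single point on those geometries. Two questions stay open. What does going from the geometry's own level to each other level do to the barrier? And what barrier and what reaction energy stand at each level?

The level is B3LYP-D3(BJ)/def2-SVP in the gas phase and the energies are given in electronic energy, unless something else is named; a barrier is counted from the reactant at its lowest located minimum.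

Begin with a change of basis set alone: in electronic energy in the gas phase, the change from B3LYP-D3(BJ)/def2-SVP to B3LYP-D3(BJ)/6-31G(d)//B3LYP-D3(BJ)/def2-SVP raises the barrier, counted from the reactant at its lowest located minimum, by 2.2 kcal/mol. Next comes a change of both functional and basis set: in electronic energy in the gas phase, the change from B3LYP-D3(BJ)/def2-SVP to M06-2X/6-311+G(d,p)//B3LYP-D3(BJ)/def2-SVP raises the barrier, counted from the reactant at its lowest located minimum, by 3.0 kcal/mol. With a change of functional alone on the same basis set, in electronic energy in the gas phase, the change from B3LYP-D3(BJ)/def2-SVP to PBE0-D3(BJ)/def2-SVP//B3LYP-D3(BJ)/def2-SVP moves the barrier, counted from the reactant at its lowest located minimum, by 0.3 kcal/mol, which counts as about the same. A further change of functional on that basis set gives this: in electronic energy in the gas phase, the change from B3LYP-D3(BJ)/def2-SVP to ωB97X-D/def2-SVP//B3LYP-D3(BJ)/def2-SVP raises the barrier, counted from the reactant at its lowest located minimum, by 3.9 kcal/mol. Keeping that functional and changing the basis set as well, in electronic energy in the gas phase, the change from B3LYP-D3(BJ)/def2-SVP to ωB97X-D/def2-TZVP//B3LYP-D3(BJ)/def2-SVP raises the barrier, counted from the reactant at its lowest located minimum, by 3.5 kcal/mol.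

How high is the barrier itself at each level? As computed, with the saddle point and the minima on both sides kept as optimised at B3LYP-D3(BJ)/def2-SVP, the barrier in electronic energy above the reactant at its lowest located minimum in the gas phase comes to 56.4 kcal/mol at B3LYP-D3(BJ)/def2-SVP, 58.6 kcal/mol at B3LYP-D3(BJ)/6-31G(d), 59.4 kcal/mol at M06-2X/6-311+G(d,p), 56.1 kcal/mol at PBE0-D3(BJ)/def2-SVP, 60.3 kcal/mol at ωB97X-D/def2-SVP and 59.9 kcal/mol at ωB97X-D/def2-TZVP.

Now the reaction energies, in the same order of levels. The calculation opens the series with a 13.4 kcal/mol reaction energy in electronic energy between the separate, relaxed molecules of the two sides at B3LYP-D3(BJ)/def2-SVP in the gas phase, beside a 14.1 kcal/mol reaction energy in electronic energy between the separate, relaxed molecules of the two sides at B3LYP-D3(BJ)/6-31G(d)//B3LYP-D3(BJ)/def2-SVP in the gas phase. Next stand a 13.4 kcal/mol reaction energy in electronic energy between the separate, relaxed molecules of the two sides at M06-2X/6-311+G(d,p)//B3LYP-D3(BJ)/def2-SVP in the gas phase and a 17.1 kcal/mol reaction energy in electronic energy between the separate, relaxed molecules of the two sides at PBE0-D3(BJ)/def2-SVP//B3LYP-D3(BJ)/def2-SVP in the gas phase. Closing the series are a 16.9 kcal/mol reaction energy in electronic energy between the separate, relaxed molecules of the two sides at ωB97X-D/def2-SVP//B3LYP-D3(BJ)/def2-SVP in the gas phase and a 15.0 kcal/mol reaction energy in electronic energy between the separate, relaxed molecules of the two sides at ωB97X-D/def2-TZVP//B3LYP-D3(BJ)/def2-SVP in the gas phase.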